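Notes to self, forecast against calculation. The forecaster could see the structures, the bonds that change, the level and the medium; it could see no number from the calculation. Here is the step as drawn: `[N-:9]=[N+:7]=[N-:1].COc1ccc([CH2:6][S+:8](C)C)cc1>>COc1ccc([CH2:6][N:9]=[N+:7]=[N-:1])cc1.C[S:8]C`. As drawn, from left to right, this step is a bimolecular nucleophilic substitution at an onium salt by an anion. Partner A is `[N-:9]=[N+:7]=[N-:1]`, which bears N1, N7 and N9, and partner B is `COc1ccc([CH2:6][S+:8](C)C)cc1`, which bears C6 and S8.

What can I read off the drawing before any energy? N9, N7 and N1 make a chain of three nitrogens, and N9 is the end that finishes on carbon. C6 is a methylene carbon between the ring and S8. The ring has a methoxy group para to that methylene carbon. S8 bears C6 and two methyl groups, and it has the formal positive charge. Partner A is an anion, partner B a cation, and both products are drawn neutral overall. One bond forms and one breaks: N9-C6 forms and C6-S8 breaks.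

The forecaster reasoned that the para-methoxyphenyl group would stabilise a partially cationic C6. It reasoned that the sulfur group would be a good leaving group. The forecaster thought that N9 would attack as a reasonably strong nucleophile. The forecaster argued that good solvation of the separate ions would add to the barrier. From all this it guessed one value for the barrier. The forecaster expected a stretched C6-S8 bond at the transition state and guessed a distance for it. It guessed a distance for the forming N9-C6 bond as well. The forecaster concluded that the transition state would be central, with the geometry near the midpoint of the path.

Now the calculation, starting on the sulfur side. The breaking bond shows a C6-S8 distance of 1.86 Å at the reactant end of the path and a C6-S8 distance of 2.57 Å at the transition state. The forecast of 2.35 Å for C6-S8 proved 0.22 Å too short. Over on the nitrogen side, the optimised structure has an N9-C6 distance of 2.43 Å. The forecast of 2.15 Å for N9-C6 proved 0.28 Å too short. The end point of that bond is an N9-C6 distance of 1.50 Å at the product end of the path. Across the carbon, the structure has an angle N9-C6-S8 of 159° at the transition state.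

Distances are one view of the bonding; bond orders and charges are the other. A note for this part: bond orders are Wiberg bond orders in the IAO basis and charges are IAO charges, at B3LYP-D3(BJ)/ma-def2-SVP (with p functions on hydrogen). The two drawn bonds show N9-C6 with a bond order of 0.17 at the transition state and C6-S8 with a bond order of 0.32. Inside partner A, the bonds of the nitrogen chain show N9-N7 with a bond order of 1.87 and N7-N1 with a bond order of 1.98. Counted in bond order, N9-C6 has covered 18% of the way to its product bond order, and C6-S8 has covered 65% of the way to its product bond order. On average the two forming and breaking bonds stand at 42% of their change in bond order. As for the position along the path, the blind forecast that the transition state would be central holds: the saddle point is central. At the transition state, C6-S8 is further along than N9-C6. Along the path C6-S8 changes before N9-C6. The path has a single stage.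

Next, where the electrons go. The sulfur end shows a charge of 0.72 e on S8 at the reactant end of the path and a charge of 0.27 e on S8 at the transition state. The methylene carbon shows a charge of -0.33 e on C6 at the reactant end of the path and a charge of -0.13 e on C6 at the transition state. The attacking nitrogen shows a charge of -0.62 e on N9 at the reactant end of the path and a charge of -0.55 e on N9 at the transition state. Per molecule, partner A has given up 0.22 e of charge at the transition state, and partner B has taken up 0.22 e of charge at the transition state. On the orbital side, the gap from the HOMO of partner A to the LUMO of partner B at B3LYP-D3(BJ)/ma-def2-SVP (with p functions on hydrogen), 4.4 eV, is smaller than the gap from the HOMO of partner B to the LUMO of partner A at B3LYP-D3(BJ)/ma-def2-SVP (with p functions on hydrogen), 7.9 eV.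

Energies come last, with the convention fixed here: energies are given in electronic energy at ωB97M-V/def2-TZVP//B3LYP-D3(BJ)/ma-def2-SVP (with p functions on hydrogen) in a conductor-like polarizable continuum model of acetonitrile and a barrier is counted from the separated molecules, unless something else is named; the geometries were optimised in that medium too. Between the two ends of the step stands a -13.3 kcal/mol reaction energy between the separate, relaxed molecules of the two sides, in electronic energy at ωB97M-V/def2-TZVP//B3LYP-D3(BJ)/ma-def2-SVP (with p functions on hydrogen) in a conductor-like polarizable continuum model of acetonitrile. What does it cost to bend each partner into its shape at the saddle point? The electronic distortion energy of partner B at B3LYP-D3(BJ)/ma-def2-SVP (with p functions on hydrogen) in a conductor-like polarizable continuum model of acetonitrile, 15.5 kcal/mol, is larger than that of partner A, 0.2 kcal/mol. Set against that is an electronic interaction energy of -8.5 kcal/mol between the two distorted partners at the transition state at B3LYP-D3(BJ)/ma-def2-SVP (with p functions on hydrogen) in a conductor-like polarizable continuum model of acetonitrile. Now the climb itself. One figure is a barrier of 7.1 kcal/mol above the separated molecules, in electronic energy at B3LYP-D3(BJ)/ma-def2-SVP (with p functions on hydrogen) in a conductor-like polarizable continuum model of acetonitrile. Then comes a barrier of 14.4 kcal/mol above the separated molecules, in electronic energy at ωB97M-V/def2-TZVP//B3LYP-D3(BJ)/ma-def2-SVP (with p functions on hydrogen) in a conductor-like polarizable continuum model of acetonitrile. The blind forecast of 21.0 kcal/mol for the barrier in electronic energy above the separated molecules at ωB97M-V/def2-TZVP//B3LYP-D3(BJ)/ma-def2-SVP (with p functions on hydrogen) in a conductor-like polarizable continuum model of acetonitrile proved 6.6 kcal/mol too high.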